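What exactly is "the barrier" of this step, when one saddle point can be quoted as several numbers?

Let us begin with the drawing: `FC(F)(F)c1cccc([C@H:2]([CH:9]=[CH2:1])[S:6][C:8]#[N:3])c1>>FC(F)(F)c1cccc(/[CH:2]=[CH:9]\[CH2:1][N:3]=[C:8]=[S:6])c1`. On the left, C2 carries a hydrogen, a ring with a trifluoromethyl group in the meta position, the vinyl group of C9 and C1, and S6. S6 in turn carries C8, the carbon of the cyano group, whose nitrogen is N3. On the right, the ring sits on C2 of a cis alkene, and C1 is a methylene bearing N3.

The step drawn here, read from left to right, is a [3,3]-sigmatropic rearrangement of an allylic cyanate or thiocyanate to an isocyanate or isothiocyanate.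

S6-C2 breaks and N3-C1 forms. C2-C9 and S6-C8 rise to double bonds, C9-C1 drops to a single bond, and N3-C8 drops from a triple to a double bond. The reacting atoms C2, C9, C1, N3, C8 and S6 form a ring of six atoms at the transition state.

The forecaster expected S6-C2 to break more easily at a secondary benzylic carbon than at a primary one. It reasoned that the aryl ring should stabilise partial positive charge on C2. It thought the trifluoromethyl group would temper that. The forecaster judged that the cis alkene should add a cost to the path. The forecaster expected the isothiocyanate to be more stable than the thiocyanate. It reasoned that the aryl conjugation in the product would add to this gain. It expected the cis alkene and the lost benzylic sulfur bond to offset part of it. The forecaster concluded that the reaction would be downhill.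

For the numbers we need a convention: what follows is electronic energy at ωB97M-V/def2-TZVP on geometries from B3LYP-D3(BJ)/def2-SVP in the gas phase, with each barrier counted from the reactant at its lowest located minimum, wherever nothing else is named. The saddle point shows a 26.0 kcal/mol barrier at ωB97M-V/def2-TZVP//B3LYP-D3(BJ)/def2-SVP in the gas phase, in electronic energy, above the reactant at its lowest located minimum. On the climb itself, the blind forecast of 27.0 kcal/mol for the barrier in electronic energy above the reactant at its lowest located minimum at ωB97M-V/def2-TZVP//B3LYP-D3(BJ)/def2-SVP in the gas phase came out 1.0 kcal/mol too high, which counts as a hit.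

Now we go through the kinds of energy, one at a time. With zero-point energy in the count comes a 26.1 kcal/mol barrier at ωB97M-V/def2-TZVP//B3LYP-D3(BJ)/def2-SVP in the gas phase, in electronic energy with zero-point energy, above the reactant at its lowest located minimum. Enthalpy brings a 25.5 kcal/mol barrier at ωB97M-V/def2-TZVP//B3LYP-D3(BJ)/def2-SVP in the gas phase, in enthalpy, above the reactant at its lowest located minimum. Next comes a 27.3 kcal/mol barrier at ωB97M-V/def2-TZVP//B3LYP-D3(BJ)/def2-SVP in the gas phase, in free energy (harmonic, 1 atm), above the reactant at its lowest located minimum. The treatment of low modes brings a 26.8 kcal/mol barrier at ωB97M-V/def2-TZVP//B3LYP-D3(BJ)/def2-SVP in the gas phase, in free energy (low modes after Grimme, 1 atm), above the reactant at its lowest located minimum.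

The standard state of a free energy fixes the reference concentration of each dissolved species, or the reference pressure of a gas, at which that free energy is quoted. The other standard state brings a 27.3 kcal/mol barrier at ωB97M-V/def2-TZVP//B3LYP-D3(BJ)/def2-SVP in the gas phase, in free energy (harmonic, 1 M), above the reactant at its lowest located minimum. With the low modes treated as well, the climb stands as a 26.8 kcal/mol barrier at ωB97M-V/def2-TZVP//B3LYP-D3(BJ)/def2-SVP in the gas phase, in free energy (low modes after Grimme, 1 M), above the reactant at its lowest located minimum.

So far each barrier has been counted from the zero named at the start. The path itself begins at a minimum of its own. From there the calculation shows a 25.7 kcal/mol barrier at ωB97M-V/def2-TZVP//B3LYP-D3(BJ)/def2-SVP in the gas phase, in electronic energy, above the minimum at the reactant end of the path.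

Now for where the step leads. The path closes with a -6.3 kcal/mol reaction energy at ωB97M-V/def2-TZVP//B3LYP-D3(BJ)/def2-SVP in the gas phase, in electronic energy, between the minima at the two ends of the path. The step also carries a -14.9 kcal/mol reaction energy at B3LYP-D3(BJ)/def2-SVP in the gas phase, in electronic energy, between the minima at the two ends of the path. It carries as well a -5.5 kcal/mol reaction energy at ωB97M-V/def2-TZVP//B3LYP-D3(BJ)/def2-SVP in the gas phase, in electronic energy, between the reactant and the product, each at its lowest located minimum. The blind forecast of -11.0 kcal/mol for the reaction energy in electronic energy between the reactant and the product, each at its lowest located minimum at ωB97M-V/def2-TZVP//B3LYP-D3(BJ)/def2-SVP in the gas phase came out 5.5 kcal/mol too low.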